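The question is which bonds change in the step `O=C1CC[CH:1]=[C:8]1Br.C[C:6](=[O:10])[O:5][OH:2]>>O=C1CC[C@H:1]2[C@:8]1(Br)[O:2]2.C[C:6]([OH:10])=[O:5]` and how high its barrier stands. C1-O2, C8-O2 and H2-O10 must form, and O2-H2 and O2-O5 must break. Three other bonds change order in the same step: C1-C8 drops to a single bond, C6-O10 drops to a single bond and O5-C6 rises to a double bond.

Take the ring compound, `O=C1CC[CH:1]=[C:8]1Br`, to begin with. It is a five-membered ring holding a ketone carbonyl group, two methylene groups and the double bond between C1 and C8. C1 carries one hydrogen, and C8 carries the bromine and stands next to the carbonyl carbon.

The other reactant, `C[C:6](=[O:10])[O:5][OH:2]`, is peroxyacetic acid. C6 carries a methyl group, a double bond to O10 and a single bond to O5; O5 is joined to O2, and O2 carries H2.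

O2 is the oxygen that is handed over: it parts from O5, gives up H2 and ends bonded to both C1 and C8. C1-O2 and C8-O2 close a three-membered ring of C1, C8 and O2 in `O=C1CC[C@@H:1]2[O:2][C@:8]12Br`, an epoxide that shares C1 and C8 with the five-membered ring. The bromine stays on C8, the ketone group stays as drawn, and C1 and C8 are both stereocentres in the product as drawn.

On the other side, H2 leaves O2 for O10, the carbonyl oxygen of the reactant, and O5 becomes the carbonyl oxygen of `C[C:6](=[O:5])[OH:10]`, acetic acid, in which C6 keeps its methyl group. All these changes belong to one step, passing one saddle point between the complex of the two reactants and the products.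

Each number in a solvent rests on single points at the gas-phase geometries, in electronic energy at B3LYP-D3(BJ)/def2-SVP, and is set against the gas phase; the barrier is counted from the complex of the two partners; up to 0.5 kcal/mol counts as about the same. For this step the calculation finds a barrier of 25.5 kcal/mol in the gas phase. In acetonitrile the conductor-like model lowers the barrier by 2.2 kcal/mol and SMD lowers it by 2.0 kcal/mol. In toluene the conductor-like model lowers the barrier by 1.2 kcal/mol and SMD lowers it by 1.3 kcal/mol. In the conductor-like model the barrier comes out 1.0 kcal/mol lower in acetonitrile than in toluene. The charges are IAO charges. The named atoms are the ring carbons C1 and C8, the peroxide oxygens O2 and O5, the hydrogen H2, and the carbon C6 with its oxygen O10; at them C1-O2, C8-O2 and H2-O10 form, O2-H2 and O2-O5 break, and C1-C8, C6-O10 and O5-C6 change their bond order. The named atoms bear 0.13 e more charge, whatever its sign, at the transition state than at the reactant end of the path. In every 100 steps computed alike whose named atoms bear over 0.10 e more charge, signs aside, at the transition state, acetonitrile in the conductor-like model lowers the barrier in 64, raises it in 16 and leaves it about the same in 20: this step belongs to the 64 with the lower barrier; in SMD acetonitrile lowers this step's barrier.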